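Before trusting any number, what does the drawing itself say? The step is `C=[C:8]=[N:4][CH2:9]N>>C=[C:8]1[NH:4][CH:9]1N`. A methylene end sits on C8, and C8 is double-bonded to N4 on its other side. N4 is joined to C9, and C9 bears an amino group and H9. H9 has to leave C9 and arrive on N4: C9-H9 breaks and N4-H9 forms. C9-C8 forms as well, and N4-C8 drops to a single bond. In the product, C8, N4 and C9 make up a ring of three atoms, with the methylene end still on C8 and the amino group still on C9.

At the saddle point the reacting atoms form a ring of four atoms. The geometries of that saddle point and of the minima on both sides were optimised at B3LYP-D3(BJ)/def2-SVP in the gas phase, and each other level named below is a single point on those geometries. Two things are open. How high is the barrier of this step? And how far does that number differ from one level to the next? The level is B3LYP-D3(BJ)/def2-SVP in the gas phase and the energies are given in electronic energy, unless something else is named; a barrier is counted from the minimum at the reactant end of the path.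

What has to be known first is the height of the climb on the level of the optimisation. The calculation finds a barrier in electronic energy above the minimum at the reactant end of the path at B3LYP-D3(BJ)/def2-SVP in the gas phase that comes to 69.9 kcal/mol. How far apart do the two ends of the path lie? The answer is a reaction energy of 14.9 kcal/mol in electronic energy between the minima at the two ends of the path at B3LYP-D3(BJ)/def2-SVP in the gas phase.

What part does the dispersion term play in the barrier? The next single point keeps the basis set and leaves that term off. It returns a barrier in electronic energy above the minimum at the reactant end of the path at B3LYP/def2-SVP//B3LYP-D3(BJ)/def2-SVP in the gas phase that comes to 70.5 kcal/mol. For the ends of the path it returns a reaction energy of 14.9 kcal/mol in electronic energy between the minima at the two ends of the path at B3LYP/def2-SVP//B3LYP-D3(BJ)/def2-SVP in the gas phase. At B3LYP-D3(BJ)/def2-SVP, in electronic energy, the D3(BJ) dispersion term moves the barrier, counted from the minimum at the reactant end of the path, by 0.6 kcal/mol, which counts as about the same.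

What comes out at a level with another basis set? The next single point stands on the same geometries. It yields a barrier in electronic energy above the minimum at the reactant end of the path at M06-2X/def2-TZVP//B3LYP-D3(BJ)/def2-SVP in the gas phase that comes to 69.4 kcal/mol. The ends of the path stand at a reaction energy of 13.0 kcal/mol in electronic energy between the minima at the two ends of the path at M06-2X/def2-TZVP//B3LYP-D3(BJ)/def2-SVP in the gas phase. And measured against the level of the geometries? Going from B3LYP-D3(BJ)/def2-SVP to M06-2X/def2-TZVP//B3LYP-D3(BJ)/def2-SVP, in electronic energy in the gas phase, moves the barrier, counted from the minimum at the reactant end of the path, by 0.5 kcal/mol, which counts as about the same.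

One further level remains to be questioned, again on those geometries. Its single point brings a barrier in electronic energy above the minimum at the reactant end of the path at ωB97M-V/def2-TZVP//B3LYP-D3(BJ)/def2-SVP in the gas phase that comes to 68.0 kcal/mol. For the two ends of the path there is a reaction energy of 13.2 kcal/mol in electronic energy between the minima at the two ends of the path at ωB97M-V/def2-TZVP//B3LYP-D3(BJ)/def2-SVP in the gas phase. The last thing to ask is the size of the shift. Going from B3LYP-D3(BJ)/def2-SVP to ωB97M-V/def2-TZVP//B3LYP-D3(BJ)/def2-SVP, in electronic energy in the gas phase, lowers the barrier, counted from the minimum at the reactant end of the path, by 1.9 kcal/mol.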